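`Cl/[CH:4]=[CH:2]/[CH:3]=[CH2:1].COC(=O)[C:7](F)=[CH2:8]`

I start with the ring. Six atoms carry every change: C1, C3, C2 and C4 of the diene `Cl/[CH:4]=[CH:2]/[CH:3]=[CH2:1]`, then C7 and C8 of the alkene `COC(=O)[C:7](F)=[CH2:8]`. At the saddle point these reacting atoms form a ring of six, the diene is s-cis, and the approach is endo.

I go round it bond by bond. C1 is the methylene end of the diene. C8 is the methylene end of the alkene. C1-C8 forms. C4 bears the chlorine. C7 bears the fluorine and the ester group. C4-C7 forms. That makes two new bonds. Inside the diene, C1-C3 drops to a single bond, and C2-C4 drops to a single bond. Between them, C3-C2 rises to a double bond. In the alkene, C8-C7 drops to a single bond. I commit to the product: `COC(=O)[C@:7]1(F)[C@H:4](Cl)[CH:2]=[CH:3][CH2:1][CH2:8]1`, a cyclohexene with chlorine and fluorine on neighbouring carbons.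

Now the energies. I fix the convention once: barriers are counted from the separated molecules; unless something else is named they are given in electronic energy, in the gas phase, at B3LYP-D3(BJ)/def2-SVP. The saddle point and the minima on both sides were optimised there. The other three levels are single points on those same structures.

What is open? How high is the barrier at the geometry's own level? What happens to it when I keep the basis set and go to the other functional with its dispersion term? What happens with the other basis set, and what when the dispersion term is left off as well? I leave these open and take the shifts one by one.

I begin with the level that shares the basis set. Here, going from B3LYP-D3(BJ)/def2-SVP to PBE0-D3(BJ)/def2-SVP//B3LYP-D3(BJ)/def2-SVP, in electronic energy in the gas phase, lowers the barrier, counted from the separated molecules, by 1.4 kcal/mol.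

Next I take the other basis set, dispersion term still in place. In the calculation, going from B3LYP-D3(BJ)/def2-SVP to B3LYP-D3(BJ)/6-31G(d)//B3LYP-D3(BJ)/def2-SVP, in electronic energy in the gas phase, moves the barrier, counted from the separated molecules, by 0.5 kcal/mol, which counts as about the same.

Then that same basis set with the dispersion term absent. For this change, going from B3LYP-D3(BJ)/def2-SVP to B3LYP/6-31G(d)//B3LYP-D3(BJ)/def2-SVP, in electronic energy in the gas phase, raises the barrier, counted from the separated molecules, by 10.9 kcal/mol.

Now the barriers themselves, in the same order. My starting point is a barrier in electronic energy above the separated molecules at B3LYP-D3(BJ)/def2-SVP in the gas phase that comes to 10.2 kcal/mol. The single point with the other functional yields a barrier in electronic energy above the separated molecules at PBE0-D3(BJ)/def2-SVP//B3LYP-D3(BJ)/def2-SVP in the gas phase that comes to 8.7 kcal/mol. With the other basis set the calculation finds a barrier in electronic energy above the separated molecules at B3LYP-D3(BJ)/6-31G(d)//B3LYP-D3(BJ)/def2-SVP in the gas phase that comes to 10.6 kcal/mol. The remaining single point comes out as a barrier in electronic energy above the separated molecules at B3LYP/6-31G(d)//B3LYP-D3(BJ)/def2-SVP in the gas phase that comes to 21.0 kcal/mol.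

The reaction energies get their own round. At the geometry's own level I have a reaction energy of -47.7 kcal/mol in electronic energy between the separate, relaxed molecules of the two sides at B3LYP-D3(BJ)/def2-SVP in the gas phase. Next stands a reaction energy of -56.3 kcal/mol in electronic energy between the separate, relaxed molecules of the two sides at PBE0-D3(BJ)/def2-SVP//B3LYP-D3(BJ)/def2-SVP in the gas phase. After that I note a reaction energy of -46.8 kcal/mol in electronic energy between the separate, relaxed molecules of the two sides at B3LYP-D3(BJ)/6-31G(d)//B3LYP-D3(BJ)/def2-SVP in the gas phase. The round closes with a reaction energy of -37.5 kcal/mol in electronic energy between the separate, relaxed molecules of the two sides at B3LYP/6-31G(d)//B3LYP-D3(BJ)/def2-SVP in the gas phase.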